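What does trading one hydrogen for a difluoromethyl group do to this ring opening, `C[C:1]1(C)[S:6][CH:7]=[CH:3][CH:8]=[C:4]1C(F)F>>C[C:1](C)=[C:4](C(F)F)/[CH:8]=[CH:3]\[CH:7]=[S:6]`? Without the group, the same opening is drawn as `C[C:1]1(C)[CH:4]=[CH:8][CH:3]=[CH:7][S:6]1>>C[C:1](C)=[CH:4]/[CH:8]=[CH:3]\[CH:7]=[S:6]`.

I read the drawings before I look at any energy. The ring has six atoms, one of them sulfur, and two methyl groups sit on the carbon bonded to that sulfur. S6-C1 breaks and the ring opens to a chain. Along the ring, C1-C4 rises to a double bond, C4-C8 drops to a single bond, C8-C3 rises to a double bond, C3-C7 drops to a single bond and S6-C7 rises to a double bond. The chain ends in a carbon-sulfur double bond at C7.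

The one change sits on C4: hydrogen in one member, difluoromethyl in the other. C4 is bonded directly to C1, the carbon that S6 leaves. So the group stands next to the breaking bond, on neither of its ends. Two questions matter to me here. Does the group change the height of the barrier? And what does the breaking bond look like at each transition state?

Barrier first. Unless something else is named, barriers are counted from the reactant at its lowest located minimum and given in electronic energy, in the gas phase, at ωB97M-V/def2-TZVP//B3LYP-D3(BJ)/def2-SVP. In the calculation, from the hydrogen member to the difluoromethyl member the barrier in electronic energy above the reactant at its lowest located minimum at ωB97M-V/def2-TZVP//B3LYP-D3(BJ)/def2-SVP in the gas phase goes up by 1.4 kcal/mol, from 30.9 kcal/mol to 32.3 kcal/mol. With the energies taken from the geometry optimisation itself, the barrier in electronic energy above the reactant at its lowest located minimum at B3LYP-D3(BJ)/def2-SVP in the gas phase for the hydrogen member, 22.6 kcal/mol, is lower than that for the difluoromethyl member, 25.2 kcal/mol.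

Now to the transition states, and to the one bond that breaks. In the optimised structures, S6-C1 at the transition state of the difluoromethyl member, 2.76 Å, is longer than that bond at the transition state of the hydrogen member, 2.65 Å. Bond orders come next, and the bond orders are of Wiberg's kind, in the IAO basis, at B3LYP-D3(BJ)/def2-SVP. What share of its change has S6-C1 made at each transition state? The share of its change in bond order that S6-C1 has made at the transition state of the hydrogen member, 74%, is smaller than that at the transition state of the difluoromethyl member, 81%, and the transition state is late in both members.

Where does each opening end? Computed for the whole step, the reaction energy in electronic energy between the reactant and the product, each at its lowest located minimum at ωB97M-V/def2-TZVP//B3LYP-D3(BJ)/def2-SVP in the gas phase for the difluoromethyl member, 22.9 kcal/mol, is higher than that for the hydrogen member, 17.2 kcal/mol.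

And the S6-C1 distance at the transition state, does it go along with the barrier in this pair?

In this pair the lower barrier in electronic energy above the reactant at its lowest located minimum at ωB97M-V/def2-TZVP//B3LYP-D3(BJ)/def2-SVP in the gas phase goes with the shorter S6-C1 distance at the transition state.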